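Start with what hangs on the reacting atoms of `COC(OC)[C:6]([S:2][CH2:3][CH:7]=[CH2:1])=[CH2:5]`. Sulfur S2 sits in the middle of the chain. On one side it is bonded to the methylene carbon C3 of an allyl group, which runs on through C7 to the terminal methylene carbon C1. On the other side it is bonded to C6, a vinyl carbon that carries the terminal methylene C5 and also a carbon bearing two methoxy groups. Neither C1 nor C5 has any substituent other than hydrogen. In the product `COC(OC)[C:6](=[S:2])[CH2:5][CH2:1][CH:7]=[CH2:3]` the same acetal carbon sits next to a thiocarbonyl group, and the chain ends in a fresh terminal alkene.

Reading the two drawings against each other gives the bookkeeping. C5-C1 forms. S2-C3 breaks. C6-S2 rises to a double bond and C3-C7 rises to a double bond. C5-C6 drops to a single bond and C7-C1 drops to a single bond. The reacting atoms form a ring of six atoms at the transition state, and the shape studied is the boat.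

What would one expect from the structures alone? The forecaster reasoned that bonds to sulfur are long and weak, so that the new carbon-carbon bond could develop while the sulfur-carbon bond was still largely there. It therefore expected C5-C1 to change before S2-C3. The forecaster thought the thiocarbonyl product would gain only limited stabilisation, and it expected the transition state to be early. For the height of the climb, the forecaster argued that a boat should cost extra over a chair, and that the acetal group on C6 should add to that cost. The forecaster pictured bond making and bond breaking as one event with no intermediate, so the path should run in one stage.

Now to the path itself, and two conventions come with it. For the energies, the level is B3LYP-D3(BJ)/def2-SVP in the gas phase and the energies are given in electronic energy, unless something else is named; a barrier is counted from the minimum at the reactant end of the path. For the bonding, bond orders are Wiberg bond orders in the IAO basis and charges are IAO charges.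

The place to look at the outset is the gap between the two terminal methylene carbons and the bond from sulfur to the allyl carbon: 1% into the stretch of the path in which the bonds change, the electronic energy at B3LYP-D3(BJ)/def2-SVP in the gas phase stands at 8.1 kcal/mol above the minimum at the reactant end of the path; C5-C1 is 2.89 Å long (bond order 0.02), S2-C3 is 1.92 Å long (0.90).

Next, keep an eye on the same two contacts at the top of the profile. There, 51% into that stretch the energy stands at 23.7 kcal/mol; C5-C1 is 2.18 Å long (bond order 0.40), S2-C3 is 2.45 Å long (0.40). The transition state comes at 51% of the stretch of the path in which the bonds change. On the location of that saddle point, the blind forecast that the transition state would be early does not hold: judged by how far the bond changes have come, the transition state is central.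

How do the two main bond changes stand relative to each other? S2-C3 is half changed at 45% of the stretch of the path in which the bonds change, and C5-C1 is half changed at 57% of that stretch. As to the sequence, the blind forecast that C5-C1 would change before S2-C3 along the path has the numbers leaning against it: they put S2-C3 ahead, though not by enough on every measure for a firm call.

The forecast that the path would run in one stage holds: the path runs in one stage.

That leaves the height. The path tops out with a barrier in electronic energy above the minimum at the reactant end of the path at B3LYP-D3(BJ)/def2-SVP in the gas phase that comes to 23.7 kcal/mol. A single-point energy on the same geometries yields a barrier in electronic energy above the minimum at the reactant end of the path at ωB97M-V/def2-TZVP//B3LYP-D3(BJ)/def2-SVP in the gas phase that comes to 31.5 kcal/mol. Concerning the height at the level of the geometry, the blind forecast of 27.0 kcal/mol for the barrier in electronic energy above the minimum at the reactant end of the path at B3LYP-D3(BJ)/def2-SVP in the gas phase came out 3.3 kcal/mol too high.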